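Which groups sit on the reacting atoms? Look at the step as drawn, and you can read them off: `CO[C@@H:9]1[CH:4]=[CH:7][O:5]1>>CO/[CH:9]=[CH:4]/[CH:7]=[O:5]`. The step drawn here, read from left to right, is a four-electron ring opening of a 2H-oxete. The ring of the reactant holds four atoms. C9, bonded to C4 and O5, carries a methoxy group and a hydrogen and is a stereocentre. C4 and C7 share the double bond, each with one hydrogen, and C7 is bonded to O5 as well. What stands on the other side? An open chain, with an aldehyde at one end, C7 and O5, and the methoxy group on C9 at the other. Which bonds change? O5-C9 breaks. C4-C9 rises to a double bond, drawn trans. C7-C4 drops to a single bond. O5-C7 rises to a double bond, the carbonyl of the aldehyde. A solvent model enters by single points alone, on the geometries optimised in the gas phase; as its zero a barrier has the reactant at its lowest located minimum; barriers are told in electronic energy, at B3LYP-D3(BJ)/def2-SVP. This step's barrier stands at 10.3 kcal/mol in the gas phase and at 9.2 kcal/mol in a conductor-like polarizable continuum model of toluene; the shift with the change of medium is -1.1 kcal/mol. Among the steps counted for the class, 318 in all, the median of the shifts is -0.9 kcal/mol, and -1.3 kcal/mol to -0.4 kcal/mol is the span of eight in ten; this step is one of the counted; it lies within that span. For a further step that belongs to this class, take 0.9 kcal/mol off its barrier in the gas phase to estimate the one in the conductor-like model of toluene, the margin being 0.5 kcal/mol (so far does the span reach from its median); what the margin covers is the shift's spread among the counted steps, not a model's error; more than half of the median shift is margin here (0.5 kcal/mol of 0.9 kcal/mol): the direction carries to a further step, the size much less so. Taking this step as the case, 10.3 kcal/mol less 0.9 kcal/mol is 9.4 kcal/mol, while the conductor-like model of toluene gives 9.2 kcal/mol; the gap, 0.2 kcal/mol, lies inside the margin; the barrier in the gas phase, left as it is, lies 1.1 kcal/mol from the value computed in the conductor-like model of toluene.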